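`COC(=O)C[C:8]#[N+:6][S-:4].NC(=O)[CH:3]=[CH2:7]`

Two new bonds, C8-C3 and S4-C7, have to be made in the reaction `COC(=O)C[C:8]#[N+:6][S-:4].NC(=O)[CH:3]=[CH2:7]>>COC(=O)C[C:8]1=[N:6][S:4][CH2:7][C@H:3]1C(N)=O`. C8-N6 drops to a double bond, and C3-C7 drops to a single bond. No bond is drawn as breaking outright.

The left partner, `COC(=O)C[C:8]#[N+:6][S-:4]`, holds a three-atom unit. C8 is triply bonded to N6, N6 carries the formal positive charge, and S4 at the end of the unit carries the formal negative charge. C8 also holds a methylene group that leads on to the methyl ester group. In the other partner, `NC(=O)[CH:3]=[CH2:7]`, the double bond runs between C3, which bears the amide group, and the terminal methylene carbon C7.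

The two ends of the three-atom unit are C8 and S4, and the two alkene carbons are C3 and C7. C8 joins C3 and S4 joins C7, so a ring closes through N6. The product `COC(=O)C[C:8]1=[N:6][S:4][CH2:7][C@H:3]1C(N)=O` is drawn with a five-membered ring that holds one sulfur, one nitrogen and three carbons. It carries no formal charges, and the ester group and the amide group are drawn unchanged on both sides. In the product, S4 stands between N6 and C7, and C8 stands between N6 and C3, which is now a stereocentre.

As drawn, from left to right, this step is a 1,3-dipolar cycloaddition of a nitrile sulfide to an alkene.

What stays open can be put as questions. Where along the path does the transition state lie, and how high is it? Do C8-C3 and S4-C7 change together or one after the other? How many stages does the path have?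

For the path, unless something else is named, an energy here is an electronic energy at B3LYP-D3(BJ)/def2-SVP in the gas phase, and a barrier is counted from the complex of the two partners. Bond orders are Wiberg bond orders in the IAO basis.

The atoms to watch are C8 and C3 on one side of the forming ring, and S4 and C7 on the other. At 3% of the stretch of the path in which the bonds change the electronic energy at B3LYP-D3(BJ)/def2-SVP in the gas phase is 4.0 kcal/mol above the complex of the two partners, with C8-C3 at 2.72 Å (bond order 0.04), S4-C7 at 2.94 Å (0.09).

Where does the transition state lie? The transition state comes at 39% of the stretch of the path in which the bonds change. What do the same two pairs of atoms look like at that saddle point? At 39% of the stretch of the path in which the bonds change the electronic energy at B3LYP-D3(BJ)/def2-SVP in the gas phase is 9.5 kcal/mol above the complex of the two partners, with C8-C3 at 2.26 Å (bond order 0.26), S4-C7 at 2.65 Å (0.31). Judged by how far the bond changes have come, the transition state is early. The climb comes out as a barrier of 9.5 kcal/mol in electronic energy above the complex of the two partners at B3LYP-D3(BJ)/def2-SVP in the gas phase, beside a barrier of 11.6 kcal/mol in electronic energy above the complex of the two partners at ωB97M-V/def2-TZVP//B3LYP-D3(BJ)/def2-SVP in the gas phase.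

Now the question of sequence: does one of the new bonds run ahead of the other? S4-C7 and C8-C3 are about equally far along at the transition state. Further along the path, C8-C3 is half changed at 55% of the stretch of the path in which the bonds change, and S4-C7 is half changed at 54% of that stretch.

How many stages are there? The path has a single stage.

One further look at the same two pairs of atoms belongs on the product side of the saddle point. At 76% of the stretch of the path in which the bonds change the electronic energy at B3LYP-D3(BJ)/def2-SVP in the gas phase is 8.9 kcal/mol below the complex of the two partners, with C8-C3 at 1.75 Å (bond order 0.79), S4-C7 at 2.34 Å (0.75).

At 76% of that stretch the path is not yet at its end: the energy there lies 25.8 kcal/mol above the minimum at the product end of the path. The calculation arrives at a reaction energy in electronic energy between the minima at the two ends of the path at B3LYP-D3(BJ)/def2-SVP in the gas phase that comes to -34.7 kcal/mol. For steps of this kind the more reliable ωB97M-V/def2-TZVP puts the reaction energy about 10 kcal/mol lower than B3LYP-D3(BJ)/def2-SVP does, which would make it about -45 kcal/mol for this step.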